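Which bonds change in the step `CC[C@@:1]1(C=O)[CH2:8][C:9](=O)[O:5]1>>CC[C:1](C=O)=[CH2:8].O=[C:9]=[O:5]`, and what is each molecule on its two sides? The step drawn here, read from left to right, is a loss of carbon dioxide from a beta-lactone ([2+2] cycloreversion to an alkene). The bonds that break are C8-C9 and C1-O5. C8-C1 rises to a double bond, and O5-C9 rises to a double bond. The left side holds one molecule, `CC[C@@:1]1(C=O)[CH2:8][C:9](=O)[O:5]1`, a four-membered ring made up of C1, C8, C9 and O5. It is a cyclic ester with C9 as its carbonyl carbon, and O5 is the ring oxygen of that ester. C1 is a quaternary stereocentre carrying an ethyl group and a formyl group, and C8 is a methylene carbon with two hydrogens. The right side holds two molecules. The first, `CC[C:1](C=O)=[CH2:8]`, is an unsaturated aldehyde in which C8 is the methylene end of the new double bond, and the formyl group stands directly on C1, the other end of that bond. C1 is a stereocentre on the left side and none on the right. The second, `O=[C:9]=[O:5]`, is carbon dioxide, with C9 as its carbon and O5 as one of its two oxygens.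

The level is B3LYP-D3(BJ)/def2-SVP in the gas phase, for geometries and harmonic frequencies too; in this class one molecule becomes two; both reaction energies are differences between the separate, relaxed molecules of the two sides, product side less reactant side; 298.15 K, every species an ideal gas at 1 atm. The correction of this step is -13.1 kcal/mol: its reaction energy is -13.3 kcal/mol in electronic energy and -26.4 kcal/mol in free energy. One molecule ends as two, so vibration has turned into free motion: the entropy term alone comes to -11.7 kcal/mol; the remaining -1.4 kcal/mol of the correction comes from zero-point energy and thermal enthalpy. Over 8,144 computed steps of every class in which one molecule becomes two (up to 24 non-hydrogen atoms), the correction has a median of -15.1 kcal/mol, and four in five lie between -17.1 kcal/mol and -13.3 kcal/mol; for a step whose class is not counted, that gives: electronic reaction energy less 15.1 kcal/mol, margin 2.0 kcal/mol. The margin is too narrow for some kinds of splitting, though, which take off about 18 kcal/mol. For the 172 steps counted in this class alone the correction has a median of -13.4 kcal/mol and spans -14.3 kcal/mol to -13.1 kcal/mol in four cases of five; this step's own correction lies at the upper end of that range. With the class known, take 13.4 kcal/mol off a further step's electronic reaction energy to get the one in free energy, with a margin of 0.9 kcal/mol (how far that range reaches from its median); the two margins come from how far the corrections scatter; the error of the level itself is in neither. On this step, by the count of molecules alone, -13.3 kcal/mol less 15.1 kcal/mol gives -28.4 kcal/mol, 2.0 kcal/mol from the computed -26.4 kcal/mol: inside the count's margin of 2.0 kcal/mol. The class's rule on this step: -13.3 kcal/mol less 13.4 kcal/mol gives -26.7 kcal/mol, 0.3 kcal/mol from the computed -26.4 kcal/mol, inside the class's margin of 0.9 kcal/mol; the nearer estimate is the class's.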